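The bonds to be made and broken stand in the labels of `CC(=O)[C:3]#[N+:2][O-:5].OC[C:9]#[CH:1]>>CC(=O)[c:3]1[n:2][o:5][c:9](CO)[cH:1]1`: C3-C1 and O5-C9 form, and none breaks. As drawn, from left to right, this step is a 1,3-dipolar cycloaddition of a nitrile oxide to an alkyne.

The left side holds two molecules. The first is acetyl nitrile oxide, `CC(=O)[C:3]#[N+:2][O-:5]`, a chain of three reacting atoms: C3 carries the acetyl group and is triply bonded to N2, which bears the formal positive charge, and N2 is singly bonded to O5, which bears the formal negative charge. The second is propargyl alcohol, `[CH:1]#[C:9]CO`, a terminal alkyne in which C1 carries one hydrogen, C9 carries the hydroxymethyl group, and C1 and C9 are triply bonded to each other.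

The right side holds one molecule, the isoxazole `CC(=O)[c:3]1[cH:1][c:9](CO)[o:5][n:2]1`, with a five-membered ring of C3, N2, O5, C9 and C1 and no formal charges. C3-N2 and C1-C9, triple on the left, stand on the right as bonds of that ring. O5 is joined to the carbon with the hydroxymethyl group, and C3 to the carbon with the hydrogen. The ring carbons with the two substituents, C3 and C9, have C1 between them.

The comparison is of electronic energies in the gas phase; reaction energies are differences between the separate, relaxed molecules of the two sides; both levels are run on one set of geometries, from B3LYP-D3(BJ)/def2-SVP. This step's reaction energy reads -86.0 kcal/mol at M06-2X/def2-TZVP and -89.8 kcal/mol at ωB97M-V/def2-TZVP, a shift of -3.8 kcal/mol. For this class (231 counted steps), the same change of level shifts the reaction energy by -4.8 kcal/mol in the median, by -5.4 kcal/mol to -3.9 kcal/mol in eight of ten; among those counted, this step lies over that span. Given a further step of the class, take 4.8 kcal/mol off its reaction energy at M06-2X/def2-TZVP to estimate the one at ωB97M-V/def2-TZVP, usually to within 0.9 kcal/mol, that span's farthest reach from its median; the margin is on the shift between the two levels alone, not on how accurate either level is. For this step the rule yields -86.0 kcal/mol less 4.8 kcal/mol, that is -90.8 kcal/mol; the value computed at ωB97M-V/def2-TZVP is -89.8 kcal/mol; the two values lie 1.0 kcal/mol apart, outside the margin.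

How often such an estimate holds was counted on some computed cases of the class; for further cases it may hold less often.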